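I begin with the bonds to make and break in `C/[CH:8]=[N+:6]1/CCC(=O)[N-:7]1.N#CC[N:2]=[CH2:5]>>C[C@H:8]1[N:6]2CCC(=O)[N:7]2[CH2:5][N:2]1CC#N`.

C8-N2 is a new bond. N7-C5 is a new bond. C8 is the carbon that carries the methyl group, and N7 is the ring nitrogen with the formal negative charge, next to the carbonyl carbon. N2 and C5 are the two ends of the imine, and N2 carries the cyanomethyl group. C8-N6 drops to a single bond. N2-C5 drops to a single bond. I check the charges: N6 is positive and N7 negative on the left, and the product carries no formal charge on either. I check the rings next. C8, N6, N7, C5 and N2 make a new five-membered ring in the product, and it shares N6 and N7 with the old five-membered ring.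

The step drawn here, read from left to right, is a 1,3-dipolar cycloaddition of an azomethine imine to an imine.

I settle the geometry now. The calculation optimised the saddle point and the minima on both sides at B3LYP-D3(BJ)/def2-SVP. The saddle point is exo. Every other level here is a single point on those geometries. I have three questions. How high is the barrier? What does going to M06-2X/6-311+G(d,p) do to it? What does going to ωB97X-D/def2-SVP do to it?

Before I write any energy, I fix one convention: unless something else is named, barriers are counted from the separated molecules and given in electronic energy, in the gas phase, at B3LYP-D3(BJ)/def2-SVP.

I take the shifts now, one level at a time. With B3LYP-D3(BJ)/def2-SVP as the reference, M06-2X/6-311+G(d,p)//B3LYP-D3(BJ)/def2-SVP gives a barrier, counted from the separated molecules, that is 1.2 kcal/mol higher, in electronic energy in the gas phase. I move on to the remaining level. With B3LYP-D3(BJ)/def2-SVP as the reference, ωB97X-D/def2-SVP//B3LYP-D3(BJ)/def2-SVP moves the barrier, counted from the separated molecules, by no more than 0.4 kcal/mol, in electronic energy in the gas phase: the two values count as about the same.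

Now I write down the barriers themselves, in the same order, with the geometry's own level at the head. The saddle point has a barrier of 8.7 kcal/mol at B3LYP-D3(BJ)/def2-SVP in the gas phase, in electronic energy, above the separated molecules. The next entry is a barrier of 9.9 kcal/mol at M06-2X/6-311+G(d,p)//B3LYP-D3(BJ)/def2-SVP in the gas phase, in electronic energy, above the separated molecules. The third entry is a barrier of 9.1 kcal/mol at ωB97X-D/def2-SVP//B3LYP-D3(BJ)/def2-SVP in the gas phase, in electronic energy, above the separated molecules.

I turn to the product side of the step. The step has a reaction energy of -33.1 kcal/mol at B3LYP-D3(BJ)/def2-SVP in the gas phase, in electronic energy, between the separate, relaxed molecules of the two sides. The next entry is a reaction energy of -34.2 kcal/mol at M06-2X/6-311+G(d,p)//B3LYP-D3(BJ)/def2-SVP in the gas phase, in electronic energy, between the separate, relaxed molecules of the two sides. The third entry is a reaction energy of -41.6 kcal/mol at ωB97X-D/def2-SVP//B3LYP-D3(BJ)/def2-SVP in the gas phase, in electronic energy, between the separate, relaxed molecules of the two sides.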